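`Cl[C:4]#[N+:6][O-:9].COC(=O)[C:1](Cl)=[CH2:8]`

What has to be made, and what has to give way? Two new bonds are needed: C4-C1 forms between the carbon of `Cl[C:4]#[N+:6][O-:9]` and the chlorine-bearing alkene carbon of `COC(=O)[C:1](Cl)=[CH2:8]`, and O9-C8 forms between the oxide oxygen and the methylene end. C4-N6, drawn as a triple bond, drops to a double bond. C1-C8, drawn as a double bond, drops to a single bond. What comes out is `COC(=O)[C@@:1]1(Cl)[C:4](Cl)=[N:6][O:9][CH2:8]1`, where chlorine and the ester group both stand on C1, and C4 keeps its own chlorine. At the saddle point the reacting atoms form a ring of five atoms, and the ester carbonyl group is s-cis to the reacting C1-C8 double bond.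

Before any energy can be read, a sceptic wants to know what kind of energy it is and where its zero lies. The convention is this: energies are given in electronic energy at B3LYP-D3(BJ)/def2-SVP in the gas phase, unless something else is named, and a barrier is counted from the separated molecules. That level is also the one at which the saddle point and the minima on both sides were optimised; every other level named below is a single point on those geometries.

How high is the barrier at the geometry's own level, and what lies on the product side? The search for the saddle point ends with a barrier of 4.6 kcal/mol in electronic energy above the separated molecules at B3LYP-D3(BJ)/def2-SVP in the gas phase. For the whole step the calculation finds a reaction energy in electronic energy between the separate, relaxed molecules of the two sides at B3LYP-D3(BJ)/def2-SVP in the gas phase that comes to -48.4 kcal/mol.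

How firmly does such a number stand once the level is exchanged? Take the level that keeps the basis set and leaves the dispersion term out. There the single points yield a barrier of 12.7 kcal/mol in electronic energy above the separated molecules at B3LYP/def2-SVP//B3LYP-D3(BJ)/def2-SVP in the gas phase. Against the starting value, in electronic energy in the gas phase, the change from B3LYP-D3(BJ)/def2-SVP to B3LYP/def2-SVP//B3LYP-D3(BJ)/def2-SVP raises the barrier, counted from the separated molecules, by 8.0 kcal/mol. The product side comes with a reaction energy in electronic energy between the separate, relaxed molecules of the two sides at B3LYP/def2-SVP//B3LYP-D3(BJ)/def2-SVP in the gas phase that comes to -41.1 kcal/mol.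

What does the other basis set do with the dispersion term kept? The answer is a barrier of 7.5 kcal/mol in electronic energy above the separated molecules at B3LYP-D3(BJ)/def2-TZVP//B3LYP-D3(BJ)/def2-SVP in the gas phase. Set beside the geometry's own level, in electronic energy in the gas phase, the change from B3LYP-D3(BJ)/def2-SVP to B3LYP-D3(BJ)/def2-TZVP//B3LYP-D3(BJ)/def2-SVP raises the barrier, counted from the separated molecules, by 2.8 kcal/mol. The step as a whole has a reaction energy in electronic energy between the separate, relaxed molecules of the two sides at B3LYP-D3(BJ)/def2-TZVP//B3LYP-D3(BJ)/def2-SVP in the gas phase that comes to -43.9 kcal/mol.

One level remains, with another functional and another basis set at once. Its single points return a barrier of 9.3 kcal/mol in electronic energy above the separated molecules at M06-2X/6-311+G(d,p)//B3LYP-D3(BJ)/def2-SVP in the gas phase. The companion value is a reaction energy in electronic energy between the separate, relaxed molecules of the two sides at M06-2X/6-311+G(d,p)//B3LYP-D3(BJ)/def2-SVP in the gas phase that comes to -54.9 kcal/mol. As for the distance from the starting value, in electronic energy in the gas phase, the change from B3LYP-D3(BJ)/def2-SVP to M06-2X/6-311+G(d,p)//B3LYP-D3(BJ)/def2-SVP raises the barrier, counted from the separated molecules, by 4.7 kcal/mol.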